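On the left of `C[C:6]#[N+:1][S-:9].C/[N:2]=[CH:3]/CC(F)(F)F>>C[C:6]1=[N:1][S:9][C@@H:3](CC(F)(F)F)[N:2]1C`, a methyl group sits on C6, and a second methyl group sits on N2. C3 bears one hydrogen and a methylene group that carries a trifluoromethyl group. N1 and S9 bear no substituent.

The step drawn here, read from left to right, is a 1,3-dipolar cycloaddition of a nitrile sulfide to an imine.

What are the molecules on each side? One side holds two molecules. In the first, C6 is triply bonded to N1, which carries a formal positive charge, and N1 is bonded to S9, which carries a formal negative charge. In the second, N2 is doubly bonded to C3. The other side holds one neutral molecule, a five-membered ring of C6, N1, S9, C3 and N2.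

Which bonds are new, and which are gone? C6-N2 forms, and S9-C3 forms. No pair of atoms loses its connection. C6-N1 drops to a double bond, and N2-C3 drops to a single bond.

What surrounds the reacting atoms in the ring? C3 has four different partners, namely S9, N2, hydrogen and the methylene carbon, and it is drawn as a stereocentre with one configuration. N2 has three carbon partners: C6, C3 and its methyl group.

The two levels differ in how the energy is computed, not in the structures: the geometries are those of B3LYP-D3(BJ)/def2-SVP; reaction energies are differences between the separate, relaxed molecules of the two sides; the energies are electronic, in the gas phase.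

The reaction energy of this step is -41.2 kcal/mol at B3LYP-D3(BJ)/def2-SVP, -45.9 kcal/mol at ωB97M-V/def2-TZVP, a shift of -4.7 kcal/mol.

For this class (69 counted steps), the shift has its median at -5.4 kcal/mol; -6.8 kcal/mol to -4.4 kcal/mol holds eight of ten; this step is among those counted and lies inside that span.

On a further step of the class, the reaction energy at ωB97M-V/def2-TZVP is estimated as the one at B3LYP-D3(BJ)/def2-SVP less 5.4 kcal/mol, with a margin of 1.4 kcal/mol, as far as that span reaches from the median; that margin is on the change of level alone.

Worked on this step, -41.2 kcal/mol less 5.4 kcal/mol makes -46.6 kcal/mol; at ωB97M-V/def2-TZVP the calculation gives -45.9 kcal/mol; the difference, 0.7 kcal/mol, is inside the margin.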